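`C/[N:4]=[C:6](\c1ccc(Cl)cc1)[N:1]=[N+:9]=[N-:2]`

Which bonds have to be made and broken among N4, C6, N1, N9 and N2 is read from the reaction as drawn: `C/[N:4]=[C:6](\c1ccc(Cl)cc1)[N:1]=[N+:9]=[N-:2]>>C[n:4]1[c:6](-c2ccc(Cl)cc2)[n:1][n:9][n:2]1`. As drawn, from left to right, this step is an azide-tetrazole ring closure. The reactant is an open chain built around C6, which carries a para-chlorophenyl group, a double bond to N4 and a single bond to N1. N4 bears a methyl group. N1 is the inner nitrogen of the azide group, the chain N1, N9, N2, drawn with a formal positive charge on N9 and a formal negative charge on the terminal N2. The product is a tetrazole: a five-membered ring of four nitrogen atoms and one carbon atom, with no formal charges as drawn. The one bond that forms is N4-N2, which joins the methyl-bearing nitrogen to the terminal azide nitrogen and closes the ring. No bond breaks. C6-N1 rises to a double bond, and N4-C6 and N1-N9 each drop to a single bond. N1, N9 and N2 carry no substituent in the product. The structures are the gas-phase ones throughout, and a solvent model is laid on them in single-point calculations; the barriers told here are electronic energies, all at B3LYP-D3(BJ)/def2-SVP; each barrier stands above the reactant at its lowest located minimum. From the gas phase to a conductor-like polarizable continuum model of toluene this step's barrier goes from 13.0 kcal/mol to 12.8 kcal/mol: a change of -0.2 kcal/mol. Looking at all 414 counted steps of this class, the shifts centre on a median of -0.6 kcal/mol, with eight of ten inside -0.9 kcal/mol to -0.2 kcal/mol; this step belongs to those counted and lies at the upper edge of that span. With a further step of the class in view, the barrier in the conductor-like model of toluene is estimated as the one in the gas phase less 0.6 kcal/mol; the margin that goes with the estimate is 0.4 kcal/mol, the span's greatest distance from the median; the margin is as wide as the shift scatters in the class and says nothing of a model's accuracy; at 0.4 kcal/mol the margin is over half of the median's 0.6 kcal/mol: the rule says which way the barrier shifts rather than how far. With this step's own numbers the rule reads 13.0 kcal/mol less 0.6 kcal/mol, or 12.4 kcal/mol, while the conductor-like model of toluene gives 12.8 kcal/mol, so that 0.4 kcal/mol lies between the two, inside the margin; without the 0.6 kcal/mol of the rule the gap is 0.2 kcal/mol, the smaller of the two: here the 0.6 kcal/mol takes the estimate further off.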